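Start with what hangs on the reacting atoms. In `O[CH:4]=[O:5]` the carbon C4 carries a hydroxyl group and a hydrogen, and it is double-bonded to O5. In `C[C:6](N)=[O:2]` the carbon C6 carries a methyl group and an amino group, and it is double-bonded to O2. The product `C[C:6]1(N)[O:5][CH:4](O)[O:2]1` joins the two molecules through their carbonyl groups. C6-O5 forms and O2-C4 forms. C6-O2 drops to a single bond, and C4-O5 drops to a single bond as well. All four substituents stay where they were, so C6 ends up holding methyl, amino and two ring oxygens, while C4 holds hydroxyl, hydrogen and two ring oxygens.

At the saddle point the reacting atoms C6, O5, C4 and O2 form a ring of four atoms. The saddle point and the minima on both sides were optimised at B3LYP-D3(BJ)/def2-SVP; every other level is a single point on those geometries.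

How high is the climb for two carbonyl groups closing on each other in this way? And how much does the answer move when the level is changed? A word on bookkeeping comes beforehand: energies are given in electronic energy at B3LYP-D3(BJ)/def2-SVP in the gas phase, unless something else is named, and a barrier is counted from the separated molecules.

For the geometry's own level the calculation gives a barrier of 40.0 kcal/mol in electronic energy above the separated molecules at B3LYP-D3(BJ)/def2-SVP in the gas phase.

What does the same functional give with its dispersion term left out? There the calculation gives a barrier of 43.8 kcal/mol in electronic energy above the separated molecules at B3LYP/def2-SVP//B3LYP-D3(BJ)/def2-SVP in the gas phase. As the calculation has it, at B3LYP-D3(BJ)/def2-SVP, in electronic energy, the D3(BJ) dispersion term lowers the barrier, counted from the separated molecules, by 3.8 kcal/mol.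

What comes of changing both the functional and the basis set? Here the calculation gives a barrier of 39.8 kcal/mol in electronic energy above the separated molecules at ωB97M-V/def2-TZVP//B3LYP-D3(BJ)/def2-SVP in the gas phase. By the calculation, going from B3LYP-D3(BJ)/def2-SVP to ωB97M-V/def2-TZVP//B3LYP-D3(BJ)/def2-SVP, in electronic energy in the gas phase, moves the barrier, counted from the separated molecules, by 0.1 kcal/mol, which counts as about the same.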